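Question: the ether `C=C(C)OC/C=C/C` can pass through a six-membered cyclic transition state in a chair or a boat shape; which shape has which barrier, and what sets the two saddle points apart?

Begin with the structure as drawn, `C[C:5](=[CH2:8])[O:9][CH2:3]/[CH:6]=[CH:7]/C`. O9 links two unsaturated pieces. On one side stands C5, which bears a methyl group and a double bond to the methylene end C8. On the other side stands the methylene C3, joined to C6, and C6 is double-bonded to C7, which carries a methyl group in the trans arrangement. The atoms C8, C5, O9, C3, C6 and C7 make a chain of six, and its two ends are C8 and C7.

The whole change reads `C[C:5](=[CH2:8])[O:9][CH2:3]/[CH:6]=[CH:7]/C>>C[C:5]([CH2:8][C@@H:7](C)[CH:6]=[CH2:3])=[O:9]`. C8-C7 forms and O9-C3 breaks. Along the chain, C5-O9 rises to a double bond, C3-C6 rises to a double bond, C8-C5 drops to a single bond, and C6-C7 drops to a single bond. The product `[CH2:3]=[CH:6][C@H:7](C)[CH2:8][C:5](C)=[O:9]` is a ketone with a vinyl group, and C7 has become a stereocentre. Both paths change the same six bonds and end in the same product. The fork lies only in the shape of the ring of six reacting atoms at the saddle point: chair on one path, boat on the other.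

What would one say from the structures alone? The forecaster reasoned that a chair would keep the six atoms staggered and the developing partial bonds aligned. It reasoned that the methyl group on C7 would then take an equatorial-like place, free of eclipsing against the groups on C5 and C8. In the boat the forecaster pictured the two ends of the array in an eclipsed relationship, with repulsion expected between the methyl on C5 and the hydrogen on C6 and between the methyl on C7 and the hydrogens on C8. The forecaster argued that an open chain with only methyl groups should have nothing that forces a boat. The forecaster expected that the chair would have the lower barrier, by a clear gap.

Now the two saddle points, geometry before energy. The optimised chair structure has 2.34 Å for C8-C7 and 1.92 Å for O9-C3 at the chair transition state. The boat structure has 2.41 Å for C8-C7 and 1.97 Å for O9-C3 at the boat transition state. To say how far each bond has come a convention is needed: the charges are IAO charges and the bond orders are of Wiberg's kind, in the IAO basis, at B3LYP-D3(BJ)/def2-SVP. By that count at the chair transition state, O9-C3 is further along than C8-C7, and at the boat transition state, O9-C3 is further along than C8-C7. As for the place along the path, the transition state is central in both paths. On the charges, the two paths are about the same in the charge on C8, the charge on O9, the charge on C3 and the charge on C7, all at the transition state.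

For the energies, the level is ωB97M-V/def2-TZVP//B3LYP-D3(BJ)/def2-SVP in the gas phase and the energies are given in electronic energy, unless something else is named; a barrier is counted from the reactant at its lowest located minimum. On the order of the two barriers, the blind forecast that the chair path would have the lower barrier holds: the barrier in electronic energy above the reactant at its lowest located minimum at ωB97M-V/def2-TZVP//B3LYP-D3(BJ)/def2-SVP in the gas phase on the chair path, 32.5 kcal/mol, is lower than that on the boat path, 35.9 kcal/mol. From the common zero, the barrier in electronic energy above the reactant at its lowest located minimum at ωB97M-V/def2-TZVP//B3LYP-D3(BJ)/def2-SVP in the gas phase of the boat path lies 3.4 kcal/mol above that of the chair path. In the calculation, the chair path is favoured over the boat path, of the paths computed. The blind forecast of 6.0 kcal/mol for the gap by which the chair path would lie below the other, both barriers taken in electronic energy above the reactant at its lowest located minimum at ωB97M-V/def2-TZVP//B3LYP-D3(BJ)/def2-SVP in the gas phase, came out 2.6 kcal/mol too large. With the energies taken at the geometry's own level, the barrier in electronic energy above the reactant at its lowest located minimum at B3LYP-D3(BJ)/def2-SVP in the gas phase on the chair path, 27.7 kcal/mol, is lower than that on the boat path, 30.3 kcal/mol. The product side being shared, the reaction energy in electronic energy between the separate, relaxed molecules of the two sides at ωB97M-V/def2-TZVP//B3LYP-D3(BJ)/def2-SVP in the gas phase on the chair path, -18.2 kcal/mol, and that on the boat path, -18.2 kcal/mol, are about the same.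

There remains the question of what differs between the two rings at the saddle point. For the breaking bond, O9-C3 at the chair transition state, 1.92 Å, is shorter than that bond at the boat transition state, 1.97 Å. And the length of the forming bond, set beside the barrier?

In this pair the lower barrier in electronic energy above the reactant at its lowest located minimum at ωB97M-V/def2-TZVP//B3LYP-D3(BJ)/def2-SVP in the gas phase goes with the shorter C8-C7 distance at the transition state.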